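`C[C@@:5]1(Oc2ccccc2)[CH2:1][O:4][C:7]1=O`

C5-C7 and C1-O4 are the two bonds at stake in `C[C@@:5]1(Oc2ccccc2)[CH2:1][O:4][C:7]1=O>>C[C:5](Oc1ccccc1)=[CH2:1].O=[C:7]=[O:4]`. The step drawn here, read from left to right, is a loss of carbon dioxide from a beta-lactone ([2+2] cycloreversion to an alkene). The reactant `C[C@@:5]1(Oc2ccccc2)[CH2:1][O:4][C:7]1=O` contains a four-membered ring of three carbons and one oxygen. Starting from C5, the ring runs to the methylene carbon C1, then to the ring oxygen O4, then to the carbonyl carbon C7, which closes back onto C5. Beyond its two ring bonds, C5 carries a methyl group and a phenoxy group, and it is drawn as a stereocentre. C1 carries two hydrogens. C7 carries a carbonyl oxygen outside the ring, in addition to its single bond to O4. C5-C7 breaks, and C1-O4 breaks. No bond joins two atoms that were unbonded in the reactant. The product side consists of two separate molecules, with C5 and C1 in one and C7 and O4 in the other. In the alkene `[CH2:1]=[C:5](C)Oc1ccccc1`, C5-C1 rises to a double bond, and C5 is no longer a stereocentre. In carbon dioxide, `O=[C:7]=[O:4]`, O4-C7 rises to a double bond, and C7 now has double bonds to two oxygens. Electronic energies in the gas phase are used throughout; the two levels differ in how the energy is computed, not in the structures: the geometries are those of B3LYP-D3(BJ)/def2-SVP; a reaction energy is the difference between the separate, relaxed molecules of the two sides. The reaction energy of this step is -20.2 kcal/mol at B3LYP/def2-SVP, -15.8 kcal/mol at B3LYP-D3(BJ)/def2-SVP; the shift is +4.4 kcal/mol. In this class, with 172 steps counted, shifts run from +3.4 kcal/mol to +4.8 kcal/mol in eight cases of ten, with a median of +4.2 kcal/mol; not among those counted, this step lies inside that span. With a further step of this class in hand, add 4.2 kcal/mol to its reaction energy at B3LYP/def2-SVP to estimate the one at B3LYP-D3(BJ)/def2-SVP; 0.8 kcal/mol is the margin, that span's farthest reach from its median; such a margin covers the move from one level to the other and says nothing of the error left at the second. For this step the rule yields -20.2 kcal/mol plus 4.2 kcal/mol, that is -16.0 kcal/mol; at B3LYP-D3(BJ)/def2-SVP the calculation gives -15.8 kcal/mol, a gap of 0.2 kcal/mol, inside the margin; the rule aside, 4.4 kcal/mol separates the value at B3LYP/def2-SVP from the value at B3LYP-D3(BJ)/def2-SVP.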